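Bonds first, in the step I want you to look at: `C#CC[C@H]1C[C@H](n2cccc2[C:4](C)=[O:3])C(=O)O1.[RuH2:1]<-1<-2(<-[P](CC[NH:6]2CC[P]1(C(C)C)C(C)C)(C(C)C)C(C)C)<-[C-]#[O+]>>C#CC[C@H]1C[C@H](n2cccc2[C@H:4](C)[O-:3])C(=O)O1.[RuH+:1]<-1<-2(<-[P](CC[NH:6]2CC[P]1(C(C)C)C(C)C)(C(C)C)C(C)C)<-[C-]#[O+]`. As the drawing has it, C4-H1 forms while Ru1-H1 breaks. What happens here is the shift of a hydride from a pincer complex of ruthenium to a carbonyl group, as far as the ion pair. The carbonyl group in question is a ketone: C4 carries O3, a methyl group and a pyrrole ring, and the nitrogen of that pyrrole sits on a lactone ring bearing a propargyl group. The alkyne and the lactone carbonyl stay as drawn. A neural network potential named OrbMol v2 produced both energies and geometries. Now the other partner. In the starting complex Ru1 carries carbon monoxide and an amine pincer with two diisopropylphosphino arms. Besides H1, Ru1 carries a further hydride, which stays on the metal throughout the drawing. N6 is the amine nitrogen of the pincer, bonded to Ru1, and it carries H6. Read across the step, the metal goes from neutral to a cation, O3 ends as an alkoxide, and C4 becomes a new stereocentre.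

The drawing leaves several things open. Do the partners start apart or as one unit? How far has H1 travelled at the saddle, and has O3 begun to lean on H6 by then? Does H6 stay on N6 once O3 carries the charge? Does H1 leave the metal altogether? And what does the step cost?

At the start the two molecules lie together as a single complex. Bond lengths at the start and the end are left out, as too few were checked. The transition state carries the story. C4-H1 is 1.58 Å at the saddle point, and Ru1-H1 stands at 1.78 Å at the saddle. The angle Ru1-H1-C4 is 147° in the transition structure. Turn to the ketone and the amine. O3-C4 measures 1.26 Å at the saddle point, and O3···H6 is 1.78 Å at the transition state. N6-H6 is 1.03 Å at the saddle, and at the transition state the angle N6-H6-O3 comes to 148°. At the transition state Ru1-N6 comes to 2.20 Å. That leaves the end of the step, where O3 has become the alkoxide of the drawing. At the end H6 is still on N6 and holds O3, and the two ions lie together as a pair. At the end H1 still bridges to Ru1, though no bond is drawn.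

OrbMol v2 was fitted to ωB97M-V/def2-TZVPD; a small network trained at that level on similar steps corrected its electronic energies. Now the cost, taken in the order of the walk. Gas-phase electronic energy is meant, measured from the starting form. The path to the end passes over a saddle point 9.0 kcal/mol above the start. Only one starting arrangement and conformer of the partners was followed. The second minimum sits 5.8 kcal/mol above the first. Zero-point energy is left out of the electronic energies, while a hydrogen moves in this step.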